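Which bonds have to be made, and which broken, in `FC(F)c1ccc([C:9]#[N+:4][S-:1])cc1.N#C[C:7]#[C:5]C#N>>N#C[c:7]1[c:9](-c2ccc(C(F)F)cc2)[n:4][s:1][c:5]1C#N`?

The step drawn here, read from left to right, is a 1,3-dipolar cycloaddition of a nitrile sulfide to an alkyne.

Two bonds form: C9-C7 and S1-C5. Nothing breaks apart, and every atom joined to a neighbour on the left of the arrow remains joined to that neighbour on the right.

Which of the existing bonds change their drawn form? C9-N4 is a triple bond on the left and a ring bond on the right. C7-C5 is likewise a triple bond on the left and a ring bond on the right.

What does the nitrile sulfide bring to the reacting centre? It brings a linear-drawn chain of three atoms, C9, N4 and S1, with a triple bond between the carbon and the nitrogen and a single bond between the nitrogen and the sulfur. N4 bears a formal positive charge and S1 a formal negative charge. C9 carries a benzene ring, and the position para to C9 on that ring holds a difluoromethyl group. S1 has N4 as its one neighbour.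

What does the alkyne bring? C7 and C5 are its two triple-bonded carbons, and each of them bears a cyano group. Neither carbon bears a hydrogen, and the molecule is symmetric as drawn.

What is new in the product? The two new bonds close a neutral five-membered ring of S1, N4, C9, C7 and C5, in which the formal charges are gone. S1 now bears both N4 and C5, while C9 retains its benzene ring and C7 and C5 retain their cyano groups.

Electronic energies in the gas phase, barriers from the complex of the two partners; both levels on geometries from B3LYP-D3(BJ)/def2-SVP. The two molecules first bind to a complex that lies 7.8 kcal/mol below them at B3LYP-D3(BJ)/def2-SVP; from the separated molecules the saddle point stands at 1.8 kcal/mol: the barriers here count from the complex, where the climb starts. One caution: in a basis of this size each partner borrows the other's basis functions once the two are close, which lowers the complex and the transition state by a few kcal/mol against the separated molecules (basis-set superposition). This step's barrier reads 9.6 kcal/mol at B3LYP-D3(BJ)/def2-SVP and 9.1 kcal/mol at ωB97M-V/def2-TZVP, a move by -0.5 kcal/mol. The 363 steps of its class computed alike show +2.1 kcal/mol in the median for that change, eight of ten between +0.8 kcal/mol and +3.1 kcal/mol: this step lies under the lower end of that span. What to allow for on a next step of this class computed alike: 1.3 kcal/mol around the barrier at B3LYP-D3(BJ)/def2-SVP with the class's median added, as in eight of ten or more of these steps. This step's own sum, 11.7 kcal/mol, misses its barrier at ωB97M-V/def2-TZVP by 2.6 kcal/mol: more than the allowance; without the median added the miss is 0.5 kcal/mol; this step is one of the 363 steps counted.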